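Bonds to make and break in `CS[C:1](=[S:7])[O:3][CH2:6][CH2:8]F>>CS[C:1]([SH:7])=[O:3].F[CH:8]=[CH2:6]`: H8-S7 forms, H8-C8 breaks, C6-O3 breaks. As drawn, from left to right, this step is a Chugaev elimination. Three other bonds change order as drawn: C8-C6 rises to a double bond, O3-C1 rises to a double bond, C1-S7 drops to a single bond. The reactant is `CS[C:1](=[S:7])[O:3][CH2:6][CH2:8]F`, a single molecule. C1 carries three things: a methylthio group, a double bond to the sulfur S7, and the oxygen O3. From O3 a two-carbon chain runs out. C6 is the methylene carbon bonded to O3 and carries two hydrogens. C8 is the chain end, bonded to C6, and carries one fluorine and two hydrogens; H8 is one of those two. So the hydrogen that moves starts on the fluorine-bearing carbon, the neighbour of the carbon attached to O3, and the atom that receives it is S7, in the same molecule. Worth keeping straight: the fluorine is on C8, the carbon that gives up H8, and C6 carries hydrogens alone. The carbon-fluorine bond and the bond from C1 to the methylthio sulfur stay as drawn on both sides. At the saddle point the reacting atoms form a ring of six atoms: H8, S7, C1, O3, C6, C8. One molecule goes in, two come out: `CS[C:1](=[O:3])[SH:7]`, where C1 bears the methylthio group, O3 and S7, and S7 now bears the former H8; and `[CH2:6]=[CH:8]F`, where C8 bears the fluorine and one hydrogen, and C6 bears two hydrogens.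

Electronic energies in the gas phase, barriers from the reactant at its lowest located minimum; both levels on geometries from B3LYP-D3(BJ)/def2-SVP. 44.2 kcal/mol at B3LYP/def2-SVP, 44.0 kcal/mol at B3LYP-D3(BJ)/def2-SVP: this step's barrier moves by -0.2 kcal/mol between the two. Eight of ten of the 105 steps of its class computed alike show a move between -1.7 kcal/mol and +0.7 kcal/mol, with a median of -0.4 kcal/mol: this step lies inside that span. A small median move, -0.4 kcal/mol: what counts on a next step of this class computed alike is the allowance, 1.3 kcal/mol around the barrier at B3LYP/def2-SVP with the median added: it held in eight of ten or more of these steps. On this step itself 44.2 kcal/mol with the median added gives 43.8 kcal/mol, 0.2 kcal/mol from the 44.0 kcal/mol at B3LYP-D3(BJ)/def2-SVP: within that allowance; taken as it is, the barrier at B3LYP/def2-SVP misses that at B3LYP-D3(BJ)/def2-SVP by 0.2 kcal/mol; this step is one of the 105 steps counted.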